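`C=CC[N+:8](=[CH2:3])[O-:2].CO/[CH:1]=[CH:7]/C`

Five atoms carry all the change here: C3, N8 and O2 of `C=CC[N+:8](=[CH2:3])[O-:2]`, and C1 and C7 of the enol ether `CO/[CH:1]=[CH:7]/C`. In the first molecule N8 is drawn with a positive charge, doubly bonded to the methylene carbon C3 and singly bonded to the negatively charged O2; an allyl group hangs on N8 and takes no part. In the second, C1 bears the methoxy group and C7 the methyl group. C3-C1 forms and O2-C7 forms in the same step, so a ring closes. C3-N8 drops to a single bond, and C1-C7 drops to a single bond. The result is `C=CCN1C[C@@H](OC)[C@H](C)O1`, and the transition state is the endo one. Endo and exo go by the alkene's methyl group here, and not by its ether group.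

How high is the climb to that saddle point? And how does the answer depend on the kind of energy in which it is quoted?

A convention comes before any number: the level is ωB97M-V/def2-TZVP//B3LYP-D3(BJ)/def2-SVP in the gas phase and the energies are given in electronic energy, unless something else is named; a barrier is counted from the separated molecules. On that footing the calculation finds a 19.2 kcal/mol barrier in electronic energy above the separated molecules at ωB97M-V/def2-TZVP//B3LYP-D3(BJ)/def2-SVP in the gas phase. This is the bare starting figure, and the corrections come one at a time.

As for the vibrations at rest, going from electronic energy to electronic energy with zero-point energy at B3LYP-D3(BJ)/def2-SVP in the gas phase raises the barrier, counted from the separated molecules, by 1.3 kcal/mol. With the thermal terms added, going from electronic energy to enthalpy at B3LYP-D3(BJ)/def2-SVP in the gas phase moves the barrier, counted from the separated molecules, by 0.6 kcal/mol, which counts as about the same. The step to free energy is next, and the computed result is a 33.3 kcal/mol barrier in free energy (harmonic, 1 atm) above the separated molecules at ωB97M-V/def2-TZVP//B3LYP-D3(BJ)/def2-SVP in the gas phase.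

That figure treats every vibration as a harmonic oscillator. The treatment after Grimme gives each vibration an entropy lying between that of a harmonic oscillator and that of a free rotor, closer to the rotor the softer the vibration is, while zero-point energy and enthalpy stay harmonic. Handled this way, the same saddle point shows a 34.0 kcal/mol barrier in free energy (low modes after Grimme, 1 atm) above the separated molecules at ωB97M-V/def2-TZVP//B3LYP-D3(BJ)/def2-SVP in the gas phase.

What remains is the standard state. With the harmonic entropies kept, the changed standard state yields a 31.4 kcal/mol barrier in free energy (harmonic, 1 M) above the separated molecules at ωB97M-V/def2-TZVP//B3LYP-D3(BJ)/def2-SVP in the gas phase. With both changes made, the saddle point stands at a 32.1 kcal/mol barrier in free energy (low modes after Grimme, 1 M) above the separated molecules at ωB97M-V/def2-TZVP//B3LYP-D3(BJ)/def2-SVP in the gas phase.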